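Which bonds have to be made and broken in `CC(C)(C)[CH:9]=[C:7]=O.CC(C)=[C:5]=[O:6]>>CC(C)=[C:5]1[C@@H:9](C(C)(C)C)[C:7](=O)[O:6]1`? C9-C5 and C7-O6 are the new bonds. No bond is cut outright on the way to the product side: C9-C7 drops to a single bond, and C5-O6 drops to a single bond.

The step drawn here, read from left to right, is a [2+2] cycloaddition of two ketenes to a 4-alkylidene beta-lactone (the diketene type).

Which molecule brings which reacting atoms? The ketene `CC(C)(C)[CH:9]=[C:7]=O` carries a tert-butyl group and one hydrogen on C9, its substituted end, and C7 is its middle carbon. The ketene `CC(C)=[C:5]=[O:6]` carries two methyl groups on the carbon next to C5. C5 is its middle carbon, and O6 is its terminal atom. The two new bonds therefore join the substituted end of one ketene to the middle carbon of the other, and the middle carbon of the one to the terminal oxygen of the other.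

What stands on the product side? There is one molecule, `CC(C)=C1OC(=O)[C@@H]1C(C)(C)C`, and it holds a single four-membered ring of three carbons and one oxygen.

What has become of the reacting atoms there? O6, a terminal atom on the reactant side, is a ring atom bridging C5 and C7 on the product side. C9 bears four different groups on the product side and is drawn with one defined configuration.

In this class two molecules become one; both reaction energies are taken between the separate, relaxed molecules of the two sides, the reactant side's energy being taken off the product side's; the geometries, the harmonic frequencies and the energies all come from one level, B3LYP-D3(BJ)/def2-SVP in the gas phase. The electronic reaction energy of this step, -34.7 kcal/mol, becomes -30.4 kcal/mol with zero-point energy: the correction amounts to +4.3 kcal/mol. The correction is a change in zero-point energy, the energy that every vibration keeps even at absolute zero: where two molecules join, part of their translation and rotation turns into new vibrations, which add to the product side's zero-point energy. Class aside, over 22,029 computed steps in which two molecules become one, none larger than 28 non-hydrogen atoms, the middle one of the corrections is +4.5 kcal/mol; four in five stay between +3.4 kcal/mol and +5.6 kcal/mol; for a step whose class is not counted, that gives: electronic reaction energy plus 4.5 kcal/mol, margin 1.1 kcal/mol. That count is mostly of cycloadditions, though, and a whole class of any kind can lie outside its margin. The 134 steps counted for this class have their median correction at +4.1 kcal/mol, and four in five of the corrections lie between +3.8 kcal/mol and +4.7 kcal/mol; the step told here stands inside that range. The reaction energy with zero-point energy of a further step of this class is estimated by its electronic reaction energy plus 4.1 kcal/mol, the margin being 0.6 kcal/mol, as far as that range reaches from the median; the margins told here describe the correction's spread, not the reaction energy's accuracy. Here the rule by the count of molecules yields -30.2 kcal/mol and the calculation -30.4 kcal/mol: a gap of 0.2 kcal/mol, inside that rule's margin of 1.1 kcal/mol. The class's rule yields -34.7 kcal/mol plus 4.1 kcal/mol, that is -30.6 kcal/mol, and leaves 0.2 kcal/mol to the computed -30.4 kcal/mol: inside the class's margin of 0.6 kcal/mol; of the two rules neither lands nearer.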